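Groups first. In `C[CH:6]=[C:5]=O` a methyl group and one hydrogen sit on C6, and C6 is double-bonded to C5, which carries an oxygen and nothing else. In `O=[C:2]=[CH:8]C(F)(F)F` the arrangement repeats with a trifluoromethyl group and one hydrogen on C8, and C8 is double-bonded to C2, which carries the other oxygen. Both partners are ketenes, each a chain of carbon, carbon and oxygen joined by two double bonds.

The step as drawn: `C[CH:6]=[C:5]=O.O=[C:2]=[CH:8]C(F)(F)F>>C[C@H:6]1[C:5](=O)[C@H:8](C(F)(F)F)[C:2]1=O`.

Reading across the arrow, C6 ends up bonded to C2, and C8 ends up bonded to C5. Each substituent-bearing carbon bonds to the oxygen-bearing carbon of the other partner, so C6-C2 forms and C5-C8 forms. That makes two new carbon-carbon bonds. In the same step, C6-C5 drops to a single bond and C8-C2 drops to a single bond. Nothing leaves: every atom of both partners is in the product.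

Walk around the ring of `C[C@H:6]1[C:5](=O)[C@H:8](C(F)(F)F)[C:2]1=O`: C6, C5, C8, C2, back to C6. The product is a four-membered ring of carbon atoms carrying two ketone groups. C5 and C2 are the two carbonyl carbons and share no bond; C6 and C8 share none either. C6 now has four single bonds, to its methyl group, its hydrogen, C5 and C2. C8 likewise has four single bonds, to its trifluoromethyl group, its hydrogen, C5 and C2.

How high is the barrier to this ring closure?

No structure was relaxed in a solvent: each number there rests on single points at the gas-phase geometries and is set against the gas phase; energies are electronic, at B3LYP-D3(BJ)/def2-SVP, the barrier counted from the complex of the two partners; 0.5 kcal/mol or less counts as about the same. In the calculation, the step has a barrier of 16.8 kcal/mol in the gas phase. For acetonitrile, the conductor-like model lowers the barrier by 9.3 kcal/mol; SMD lowers it by 10.0 kcal/mol. For toluene, the conductor-like model lowers the barrier by 5.0 kcal/mol; SMD lowers it by 4.6 kcal/mol. Acetonitrile leaves the barrier 4.3 kcal/mol below where toluene leaves it, both in the conductor-like model. The charges are IAO charges. The labelled atoms are the four carbons C6, C5, C8 and C2 as drawn: C6-C2 and C5-C8 form at them, and C6-C5 and C8-C2 drop to single bonds. At the transition state the labelled atoms bear 0.19 e less charge, signs aside, than at the reactant end of the path. In every 100 steps computed alike whose labelled atoms bear over 0.10 e less charge, signs aside, at the transition state, acetonitrile in the conductor-like model lowers the barrier in 31, raises it in 33 and leaves it about the same in 36: this step belongs to the 31 with the lower barrier; in SMD acetonitrile lowers this step's barrier.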